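Every bond survives this step: the pyridine ring with its thioamide group, the benzimidazole with its methyl groups, and the amide linking them stay joined throughout.

`c1c2c(ccc1C)n(C)[c:8]([n:7]2)[NH:9][C:2]([c:3]1[n:6]ccc([cH:5]1)C(=S)N)=[O:4]`

The moving part is C2-N9, which joins the carbonyl carbon to the nitrogen bearing H9 and the ring carbon C8. The step is a turn about the carbon-nitrogen bond in an N-aryl amide. The pyridine ring hangs from C2 through C3, with its nitrogen N6 beside the amide. The origin of both geometries and energies is the neural network potential OrbMol v2.

The forecaster saw a note on the starting form, the drawing and the kind of step, and no number. It took the start as the usual amide geometry, with C8 on the side of O4 and H9 held in a short hydrogen-bonded contact with N6, leaving the whole unit nearly flat. It reasoned that turning about C2-N9 would break that contact and the overlap of the N9 lone pair with the carbonyl. It judged that sharing this lone pair with the electron-poor C8 would weaken the partial double bond, while the electron-withdrawing pyridine ring and the lost contact would push the barrier back up, leaving it somewhat above that of an ordinary amide. For the end it pictured the benzimidazole pressed against the pyridine ring, with N6 and N7 repelling each other unless the ring twisted, and it allowed only partial relief from twisting and from a contact between the C5 hydrogen and N7. At the saddle it had N9 going pyramidal and C2-N9 stretching as its double-bond character was lost.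

OrbMol v2 was built to copy ωB97M-V in def2-TZVPD. The answer now follows the atoms around the axis. C8 and H9 trade places: C8 is on the side of O4 in the first minimum, H9 in the second minimum. In the first minimum the torsion O4-C2-N9-H9 is about 170°, at the transition state 52°, in the second minimum about -15°. The torsion O4-C2-N9-C8 goes from about 10° through -66° at the saddle point to about -170°. At the transition state both groups on N9 lean toward O4, one on each face of the carbonyl plane. At the transition state C2-N9 is 1.45 Å; it is 1.36 Å in the first minimum and 1.39 Å in the second minimum. The angle sum at N9 goes from 357° in the first minimum to about 330° at the saddle point and to 355° in the second minimum. On the axis at the transition state the forecaster said 1.44 Å, which is 0.01 Å too short. In the first minimum the distance H9···N6 is 2.2 Å, at the transition state 3.5 Å, in the second minimum 4.3 Å. The group joined through C2-C3 turns as well. The tilt about C2-C3, counted from flat, reads about 5° in the transition state, against about 5° in the first minimum and about 50° in the second minimum. The tilt about C8-N9, counted from flat, is about 55° in the first minimum, about 65° at the saddle and about 75° in the second minimum. The first minimum is thus more twisted about this bond than the nearly flat start that the forecaster pictured.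

The energies come next. Counting starts at the starting form, in gas-phase electronic energy, unless noted. The turn meets a barrier of 21.0 kcal/mol in electronic energy and a free energy barrier of 20.5 kcal/mol at 298 K and one atmosphere (Grimme's treatment of low modes). The path started from a single initial conformer. The forecast of 17.0 kcal/mol for the barrier in electronic energy came out 4.0 kcal/mol too low. The second minimum sits 7.5 kcal/mol above the first in electronic energy. In free energy at 298 K the end lies at 7.4 kcal/mol against the start. The second minimum faces a barrier of 13.5 kcal/mol in electronic energy for the way back. Just one of the two paths over the top was calculated. For end minus start in electronic energy the guess stood at 8.0 kcal/mol, 0.5 kcal/mol too high.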